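Look at the groups on the reacting atoms in `[CH2:7]=[N+:1]=[N-:6].C/[CH:8]=[N:5]/c1ccc(Cl)cc1>>C[C@H:8]1[CH2:7][N:1]=[N:6][N:5]1c1ccc(Cl)cc1`. You see two hydrogens on C7, a methyl group and a hydrogen on C8, and a phenyl ring on N5 with chlorine para to that nitrogen. The step drawn here, read from left to right, is a 1,3-dipolar cycloaddition of a diazo compound to an imine. What are the two molecules on the left? One is diazomethane, `[CH2:7]=[N+:1]=[N-:6]`: a chain of C7, N1 and N6, drawn with a positive charge on N1 and a negative charge on N6. The other is an imine, `C/[CH:8]=[N:5]/c1ccc(Cl)cc1`, with its double bond between C8 and N5, and the methyl group and the aryl ring drawn trans across it. And on the right? You have one neutral molecule, `C[C@H:8]1[CH2:7][N:1]=[N:6][N:5]1c1ccc(Cl)cc1`, with a five-membered ring of C8, C7, N1, N6 and N5. Which bonds are new? There are two: C7-C8 forms between the diazo carbon and the imine carbon, and N6-N5 forms between the terminal diazo nitrogen and the imine nitrogen. Which are gone? No bond breaks outright in the drawing. C7-N1 drops to a single bond, and C8-N5 drops to a single bond. C8 is a stereocentre in the product, drawn with one hand. One set of geometries, optimised at B3LYP-D3(BJ)/def2-SVP, serves both levels; the energies are electronic, in the gas phase; a reaction energy is the difference between the separate, relaxed molecules of the two sides. The reaction energy of this step is -26.6 kcal/mol at B3LYP-D3(BJ)/def2-SVP, -20.4 kcal/mol at B3LYP-D3(BJ)/def2-TZVP; the shift is +6.2 kcal/mol. In this class, with 68 steps counted, the shift has its median at +6.8 kcal/mol; +5.6 kcal/mol to +8.4 kcal/mol holds eight of ten; among those counted, this step lies inside that span. On a further step of the class, add 6.8 kcal/mol to its reaction energy at B3LYP-D3(BJ)/def2-SVP to estimate the one at B3LYP-D3(BJ)/def2-TZVP; 1.6 kcal/mol is the margin, as far as that span reaches from the median; the margin is on the shift between the two levels alone, not on how accurate either level is. On this step: -26.6 kcal/mol plus 6.8 kcal/mol gives -19.8 kcal/mol, where B3LYP-D3(BJ)/def2-TZVP gives -20.4 kcal/mol; the difference, 0.6 kcal/mol, is inside the margin. B3LYP-D3(BJ)/def2-TZVP puts this step's reaction energy too high: on the same geometries ωB97M-V/def2-TZVP gives -27.8 kcal/mol.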